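I begin at the reactant end of the path. Two molecules, every bond as drawn. One molecule is `[CH2:6]=[O+:8][O-:7]`. C6 is double-bonded to O8, O8 carries the positive formal charge, and O7 carries the negative one. The other is `CC(=O)N(C)[C:9](C)=[CH2:5]`. C9 is double-bonded to C5. C5 is a methylene end. C9 bears a methyl group and a nitrogen, and that nitrogen bears a methyl group and an acetyl group.

Now I write down the target: `CC(=O)N(C)[C@@:9]1(C)[CH2:6][O:8][O:7][CH2:5]1`. The drawn product holds a five-membered ring of three carbons and two oxygens.

As drawn, from left to right, this step is a 1,3-dipolar cycloaddition of a carbonyl oxide to an alkene.

I trace the ring atom by atom. C6 is now bonded to C9. O7 is now bonded to C5. O7 and O8 stay joined to each other. So C6-C9 forms and O7-C5 forms: two new bonds. C6-O8 drops to a single bond. C9-C5 drops to a single bond. I count at C9: four single bonds, to C5, C6, the methyl carbon and the nitrogen. O8 ends with two single bonds, to C6 and O7. O7 ends with two single bonds, to O8 and C5. The formal charges on O7 and O8 are gone. The acetyl group stays outside the ring.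

The drawing gives me the bonds. Heights and timing come from the calculation, so I fix the terms. The level is B3LYP-D3(BJ)/def2-SVP in the gas phase and the energies are given in electronic energy, unless something else is named; a barrier is counted from the complex of the two partners. Also, the bond orders are of Wiberg's kind, in the IAO basis.

I walk the path from here. Where does the transition state lie? The transition state lies at 41% of the stretch of the path in which the bonds change. I stop at that spot and look at C6 and C9, then at O7 and C5: 41% into the stretch of the path in which the bonds change, the electronic energy at B3LYP-D3(BJ)/def2-SVP in the gas phase stands at 5.5 kcal/mol above the complex of the two partners; C6-C9 is 2.38 Å long (bond order 0.25), O7-C5 is 2.24 Å long (0.26). I note the climb. The climb comes out as a barrier in electronic energy above the complex of the two partners at B3LYP-D3(BJ)/def2-SVP in the gas phase that comes to 5.5 kcal/mol. Right beside it stands a barrier in electronic energy above the complex of the two partners at ωB97M-V/def2-TZVP//B3LYP-D3(BJ)/def2-SVP in the gas phase that comes to 8.0 kcal/mol.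

How far have the changes come here? Judged by how far the bond changes have come at the transition state, 26% on average (under 40% early, over 60% late), the transition state is early; the per cent of the stretch says where it lies on the way, which is another measure. Which of the two new bonds has come further? O7-C5 and C6-C9 are about equally far along at the transition state. At what point of the stretch is C6-C9 half changed? C6-C9 is half changed at 58% of the stretch of the path in which the bonds change. And O7-C5? O7-C5 is half changed at 58% of that stretch. Do the two change together or one after the other? Along the path O7-C5 and C6-C9 change together. The path runs in one stage.

I go on along the path. Again I look at C6-C9 and O7-C5: 98% into the stretch of the path in which the bonds change, the electronic energy at B3LYP-D3(BJ)/def2-SVP in the gas phase stands at 40.5 kcal/mol below the complex of the two partners; C6-C9 is 1.67 Å long (bond order 0.91), O7-C5 is 1.55 Å long (0.91). At 98% of that stretch the path is not yet at its end: the energy there lies 11.4 kcal/mol above the minimum at the product end of the path. The calculation gives a -51.9 kcal/mol reaction energy in electronic energy between the minima at the two ends of the path at B3LYP-D3(BJ)/def2-SVP in the gas phase.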